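Given `C[C:6]#[N+:1][CH2-:4].C[C:8](C)=[CH:5]C1OCCO1>>C[C:6]1=[N:1][CH2:4][C@H:5](C2OCCO2)[C:8]1(C)C`, the forecaster thought that the terminal methylene carbon C4 would be the strongly nucleophilic end and that C6 would be the electrophilic one, which is probably mistaken, as the more nucleophilic end of a simple nitrile ylide is usually the nitrile carbon, here C6. The step drawn here, read from left to right, is a 1,3-dipolar cycloaddition of a nitrile ylide to an alkene. Partner A is `[CH2-:4][N+:1]#[C:6]C`, which bears N1, C4 and C6, and partner B is `C[C:8](C)=[CH:5]C1OCCO1`, which bears C5 and C8.

The drawing has C4 as a methylene end, C6 bearing one methyl group, C8 bearing two methyl groups and C5 bearing the dioxolane ring. C6 and C4 are the two ends of partner A, linked through N1. C5 and C8 are the two carbons of the double bond in partner B. The bonds that must form are C6-C8 and C4-C5, and C8-C5 drops to a single bond. The product holds a new five-membered ring with a carbon-nitrogen double bond. In that product N1 is doubly bonded to C6 and singly bonded to C4. The dioxolane ring stays on C5, and C8 carries both methyl groups and is bonded to C6.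

Partner B was thought to be electron-rich as well, and the forecaster inferred that it would offer no low-lying empty orbital. The forecaster reasoned that the step would therefore run mainly from the filled orbital of partner A into the empty orbital of partner B. The forecaster concluded that this orbital pairing and the entropic cost of bringing two molecules together would fix the free-energy barrier. For the geometry, the forecaster expected the two forming bonds to differ. C4-C5 should be the shorter contact because it would join what the forecaster took for the most nucleophilic carbon of partner A to the less substituted carbon of the double bond. C6-C8 should stay long because the linear nitrile carbon would have to bend toward a carbon bearing two methyl groups. The forecaster argued that the transition state should come early because partner A would be reactive and both new bonds would still be long.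

The height of the barrier is the first question. What follows is free energy (low modes after Grimme, 1 M) at ωB97M-V/def2-TZVP on geometries from B3LYP-D3(BJ)/def2-SVP in the gas phase, with each barrier counted from the separated molecules, wherever nothing else is named. The electronic climb comes to a 3.2 kcal/mol barrier above the separated molecules, in electronic energy at B3LYP-D3(BJ)/def2-SVP in the gas phase. The calculation assigns 10.1 kcal/mol of electronic energy to distort partner A into its transition-state shape at B3LYP-D3(BJ)/def2-SVP in the gas phase. Partner B requires 6.1 kcal/mol of electronic energy to distort partner B into its transition-state shape at B3LYP-D3(BJ)/def2-SVP in the gas phase. Opposite these costs stands an electronic interaction energy of -12.9 kcal/mol between the two distorted partners at the transition state at B3LYP-D3(BJ)/def2-SVP in the gas phase. Next, a surrounding medium. At B3LYP-D3(BJ)/def2-SVP, in electronic energy, the SMD (solvation model based on density) continuum model of toluene in place of the gas phase raises the barrier, counted from the separated molecules, by 2.3 kcal/mol. At B3LYP-D3(BJ)/def2-SVP, in electronic energy, the SMD (solvation model based on density) continuum model of acetonitrile in place of the gas phase raises the barrier, counted from the separated molecules, by 3.2 kcal/mol. Turning to free energy, with the saddle point and the minima on both sides kept as optimised at B3LYP-D3(BJ)/def2-SVP, the barrier in free energy (low modes after Grimme, 1 M) above the separated molecules in the gas phase comes to 15.4 kcal/mol at B3LYP-D3(BJ)/def2-SVP, 14.5 kcal/mol at B3LYP-D3(BJ)/6-31G(d), 19.3 kcal/mol at M06-2X/def2-TZVP, 17.6 kcal/mol at ωB97X-D/def2-SVP and 18.8 kcal/mol at ωB97M-V/def2-TZVP. The blind forecast of 17.0 kcal/mol for the barrier in free energy (low modes after Grimme, 1 M) above the separated molecules at ωB97M-V/def2-TZVP//B3LYP-D3(BJ)/def2-SVP in the gas phase came out 1.8 kcal/mol too low, which counts as a hit. Over the whole step the balance is a -60.2 kcal/mol reaction energy between the separate, relaxed molecules of the two sides, in free energy (low modes after Grimme, 1 M) at ωB97M-V/def2-TZVP//B3LYP-D3(BJ)/def2-SVP in the gas phase.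

The geometry comes next. Along the path the computed structures give C6-C8 measuring 1.54 Å at the product end of the path and then C6-C8 measuring 2.42 Å at the transition state. The forecast of 2.65 Å for C6-C8 came out 0.23 Å too long. The other new bond shows C4-C5 measuring 1.55 Å at the product end of the path and then C4-C5 measuring 2.52 Å at the transition state. The forecast of 2.20 Å for C4-C5 came out 0.32 Å too short. Read side by side, C6-C8 at the transition state, 2.42 Å, is shorter than C4-C5, 2.52 Å.

How far have the bonds come? The charges are IAO charges and the bond orders are of Wiberg's kind, in the IAO basis, at B3LYP-D3(BJ)/def2-SVP. The forming bonds appear as C6-C8 with a bond order of 0.22 at the transition state and C4-C5 with a bond order of 0.21. The same structure holds C8-C5 with a bond order of 1.62 and C4-N1 with a bond order of 1.47. Across the partners, partner A has given up 0.12 e of charge at the transition state, and partner B has taken up 0.12 e of charge at the transition state. Along the path the bonds change in one stage, and along the path C4-C5 and C6-C8 change together. In the measure of progress, C6-C8 stands at 23% of its change in bond order at the transition state, and C4-C5 stands at 22% of its change in bond order. On average the two forming bonds stand at 22% of their change in bond order. The blind forecast that the transition state would be early holds: the saddle point is early.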